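A: Look at the reacting atoms in `C[N:2]1[C:9](=O)[CH2:8][C@@:6]1(C)C1OCCO1>>C[N:2]=[C:9]=O.C[C:6](C1OCCO1)=[CH2:8]`. N2 carries a methyl group, C9 is the carbonyl carbon, C8 is a methylene carbon, and C6 bears a methyl group and a dioxolane ring.

B: Which bonds change?

A: C8-C9 breaks and C6-N2 breaks. Then C8-C6 rises to a double bond, and N2-C9 rises to a double bond. One product keeps the methyl group on its nitrogen, and the other keeps the dioxolane ring on the new alkene.

A: The step drawn here, read from left to right, is a [2+2] cycloreversion of a beta-lactam to an alkene and an isocyanate.

B: How high is the saddle point above the reactant? And when someone quotes the barrier, which number is meant? Does it move with the kind of energy, and which way?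

A: Fix the convention: unless the sentence names something else, read every energy as electronic energy at ωB97M-V/def2-TZVP on geometries from B3LYP-D3(BJ)/def2-SVP in the gas phase and every barrier as measured from the reactant at its lowest located minimum. On that footing the step has a 56.9 kcal/mol barrier at ωB97M-V/def2-TZVP//B3LYP-D3(BJ)/def2-SVP in the gas phase, in electronic energy, above the reactant at its lowest located minimum.

B: That is the bare electronic energy. What comes next?

A: Zero-point energy is the vibrational energy that a molecule keeps even in its lowest vibrational state. With that term the step has a 53.8 kcal/mol barrier at ωB97M-V/def2-TZVP//B3LYP-D3(BJ)/def2-SVP in the gas phase, in electronic energy with zero-point energy, above the reactant at its lowest located minimum.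

B: Move on to enthalpy.

A: The step then has a 54.3 kcal/mol barrier at ωB97M-V/def2-TZVP//B3LYP-D3(BJ)/def2-SVP in the gas phase, in enthalpy, above the reactant at its lowest located minimum.

B: Now free energy, with every vibration treated as harmonic.

A: That treatment brings a 52.3 kcal/mol barrier at ωB97M-V/def2-TZVP//B3LYP-D3(BJ)/def2-SVP in the gas phase, in free energy (harmonic, 1 atm), above the reactant at its lowest located minimum.

B: How does the handling of the low modes enter?

A: Their treatment after Grimme brings a 52.9 kcal/mol barrier at ωB97M-V/def2-TZVP//B3LYP-D3(BJ)/def2-SVP in the gas phase, in free energy (low modes after Grimme, 1 atm), above the reactant at its lowest located minimum.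

B: What does the change of standard state do?

A: The harmonic treatment now brings a 52.3 kcal/mol barrier at ωB97M-V/def2-TZVP//B3LYP-D3(BJ)/def2-SVP in the gas phase, in free energy (harmonic, 1 M), above the reactant at its lowest located minimum. The Grimme treatment brings a 52.9 kcal/mol barrier at ωB97M-V/def2-TZVP//B3LYP-D3(BJ)/def2-SVP in the gas phase, in free energy (low modes after Grimme, 1 M), above the reactant at its lowest located minimum.

B: And at the level of the geometries?

A: There, at B3LYP-D3(BJ)/def2-SVP in the gas phase, free energy (low modes after Grimme, 1 M) in place of electronic energy lowers the barrier, counted from the reactant at its lowest located minimum, by 4.0 kcal/mol.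

B: Where does the step lead?

A: The path has a 15.5 kcal/mol reaction energy at B3LYP-D3(BJ)/def2-SVP in the gas phase, in electronic energy, between the minima at the two ends of the path. The same path has a 17.6 kcal/mol reaction energy at ωB97M-V/def2-TZVP//B3LYP-D3(BJ)/def2-SVP in the gas phase, in electronic energy, between the minima at the two ends of the path.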